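Start with what the drawings alone allow. One partner is `[CH:3]#[N+:1][O-:9]`, three heavy atoms in a row: the carbon C3 carries a hydrogen, the nitrogen N1 carries the formal positive charge, and the oxygen O9 carries the formal negative one. The other partner is `CCO[C:7]1=[CH:5]C(=O)CCC1`, a six-membered carbon ring that holds a double bond between C5 and C7. C7 bears the ethoxy group. C5 bears a hydrogen and sits next to the ring's carbonyl carbon. The product is `CCO[C@@:7]12CCCC(=O)[C@@H:5]1[CH:3]=[N:1][O:9]2`, in which a new five-membered ring shares the C5 and C7 edge with the old carbocycle.

Comparing the two sides gives the list of changes. C3-C5 forms and O9-C7 forms. C3-N1 drops to a double bond, and C5-C7 drops to a single bond. The reacting atoms C3, N1, O9, C7 and C5 make up a ring of five atoms at the transition state.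

That much is bookkeeping, and it leaves the real matters open. Do the two new bonds close side by side, or does one of them run in front? Where on the path does the energy reach its top? How high is that top?

Two conventions are needed in advance, or the numbers mean nothing. For the first, bond orders are Wiberg bond orders in the IAO basis. For the second, energies are given in electronic energy at B3LYP-D3(BJ)/def2-SVP in the gas phase, unless something else is named, and a barrier is counted from the complex of the two partners.

What has to be known at the reactant end of the path is where the two pairs of atoms stand and what the energy is there. In the calculation, at 2% of the stretch of the path in which the bonds change the electronic energy at B3LYP-D3(BJ)/def2-SVP in the gas phase is 9.3 kcal/mol above the complex of the two partners, with C3-C5 at 2.48 Å (bond order 0.07), O9-C7 at 2.68 Å (0.05).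

The next thing to inspect is the region of the summit, with the same two contacts, carbon to carbon and oxygen to carbon, read side by side. Here at 25% of that stretch the energy is 14.4 kcal/mol, with C3-C5 at 2.13 Å (bond order 0.33), O9-C7 at 2.50 Å (0.16). A sceptic asks whether this point really is close to the saddle point, and the answer is that the transition state lies at 24% of the stretch of the path in which the bonds change. As for what such a position means, judged by how far the bond changes have come, the transition state is early.

One pair of distances at one place says nothing about the whole journey, so the question of sequence needs a measure that runs over the entire stretch. For the carbon-carbon contact, C3-C5 is half changed at 34% of the stretch of the path in which the bonds change. For the oxygen-carbon contact, O9-C7 is half changed at 62% of that stretch. On the order of events the computed path is explicit: along the path O9-C7 lags behind C3-C5. Does that imply a resting place between the two closures? On this, the path runs in one stage.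

The height remains. The optimised saddle point corresponds to a barrier of 14.4 kcal/mol in electronic energy above the complex of the two partners at B3LYP-D3(BJ)/def2-SVP in the gas phase. A single functional with a small basis invites the question of what a second treatment on the same geometries makes of it, and that treatment returns a barrier of 16.6 kcal/mol in electronic energy above the complex of the two partners at ωB97M-V/def2-TZVP//B3LYP-D3(BJ)/def2-SVP in the gas phase.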